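At the reactant end of the path there are two separate molecules. One is `C[C:3](C)=[CH:5][CH:8]=[O:7]`: C3 carries two methyl groups and is double-bonded to C5, C5 is singly bonded to C8, and C8 is double-bonded to the oxygen O7 as an aldehyde. The other is `CO[CH:4]=[CH2:1]`: C4 carries the methoxy group and is double-bonded to C1, a methylene end. The step is drawn as `C[C:3](C)=[CH:5][CH:8]=[O:7].CO[CH:4]=[CH2:1]>>CO[C@@H:4]1[O:7][CH:8]=[CH:5][C:3](C)(C)[CH2:1]1`. The step drawn here, read from left to right, is a hetero-Diels-Alder reaction of a heterodiene with an alkene.

Reading the drawing from left to right, two bonds form, C3-C1 and O7-C4. C5-C8 rises to a double bond. C3-C5 drops to a single bond, C8-O7 drops to a single bond, and C1-C4 drops to a single bond too. The product is `CO[C@H:4]1[CH2:1][C:3](C)(C)[CH:5]=[CH:8][O:7]1`, with a ring of six atoms: C1, C3, C5, C8, O7 and C4. C3 keeps both methyl groups and C4 keeps the methoxy group, now with O7 as a second oxygen on the same carbon. The transition state in this calculation is the endo one.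

Energies and timing have to come from the calculation. Unless the sentence names something else, read every energy as electronic energy at B3LYP-D3(BJ)/def2-SVP in the gas phase and every barrier as measured from the complex of the two partners. Bond orders are Wiberg bond orders in the IAO basis.

The atoms to watch are C3 and C1, and O7 and C4. At 1% of the stretch of the path in which the bonds change, the electronic energy at B3LYP-D3(BJ)/def2-SVP in the gas phase is 9.2 kcal/mol above the complex of the two partners, with C3-C1 at 2.57 Å (bond order 0.07), O7-C4 at 2.69 Å (0.03).

Following those same atoms along the path, where does the transition state lie? The transition state lies at 40% of the stretch of the path in which the bonds change. The pass there is a barrier of 20.6 kcal/mol above the complex of the two partners, in electronic energy at B3LYP-D3(BJ)/def2-SVP in the gas phase, and beside it stands a barrier of 24.2 kcal/mol above the complex of the two partners, in electronic energy at ωB97M-V/def2-TZVP//B3LYP-D3(BJ)/def2-SVP in the gas phase.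

How does the transition state count by the bond orders? Early or late is judged here by the bond orders: on average the two forming bonds have come 37% of their way at the transition state (early under 40%, late over 60%), which makes it early; the place on the way, in per cent of the stretch, is a second measure.

Which of the two new bonds, C3-C1 or O7-C4, has come further at that point? C3-C1 is further along than O7-C4 at the transition state.

And do the two change together or one after the other? Along the path O7-C4 lags behind C3-C1. C3-C1 is half changed at 39% of the stretch of the path in which the bonds change, and O7-C4 is half changed at 67% of that stretch. The path runs in one stage.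

Past the pass, the same four atoms are the ones to read. At 77% of the stretch of the path in which the bonds change, the electronic energy at B3LYP-D3(BJ)/def2-SVP in the gas phase is 4.7 kcal/mol above the complex of the two partners, with C3-C1 at 1.59 Å (bond order 0.92), O7-C4 at 1.95 Å (0.55). At 77% of that stretch the path is not yet at its end: the energy there lies 28.9 kcal/mol above the minimum at the product end of the path. The step has a reaction energy of -24.2 kcal/mol between the minima at the two ends of the path, in electronic energy at B3LYP-D3(BJ)/def2-SVP in the gas phase.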